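The bonds to be made and broken go by the atom labels of `C/[CH:2]=[N:6]\N.C=[C:7](C)[NH2:1]>>C=[C:7](C)[N:6](N)[C@@H:2](C)[NH2:1]`. The class of this step gathers steps that start from two molecules, drawn from a public data set and recomputed at one level, in each of which, as here, two carbon-nitrogen bonds form, a carbon-nitrogen bond breaks and a carbon-nitrogen double bond becomes a single bond. The sorting looks at the changing bonds and at which of them share an atom, at nothing beyond in the molecules; the members hold up to 10 non-hydrogen atoms. One reactant is the hydrazone of acetaldehyde: C2 carries a methyl group and one hydrogen and is doubly bonded to N6, and N6 carries an amino group. The other reactant is an enamine whose C7 carries a methylene end through a carbon-carbon double bond, a methyl group and the amino nitrogen N1. At N1, the C7-N1 bond breaks and the new bond N1-C2 forms. At N6, the new bond C7-N6 forms and C2-N6 drops to a single bond. Around C7, N6 replaces N1, and the carbon-nitrogen double bond takes a new substituent at each end: N1 on C2 and C7 on N6. At the saddle point the reacting atoms N1, C2, N6 and C7 form a ring of four atoms. The product is new at two centres: C2 is a stereocentre bearing two nitrogens, N1 and N6, with a methyl group and one hydrogen, and N6 is a nitrogen with three substituents, joining C2, C7 and its amino group. The two barriers told here count from the separated molecules; in this class two molecules meet at the saddle point; all at B3LYP-D3(BJ)/def2-SVP in the gas phase, the geometries and harmonic frequencies too. A barrier with zero-point energy is the electronic barrier plus the change in the energy that vibrations retain at absolute zero. This step's barrier is 68.6 kcal/mol in electronic energy and 69.7 kcal/mol with zero-point energy: a correction of +1.1 kcal/mol. Among 102 steps of this class the correction runs from +0.1 kcal/mol to +1.9 kcal/mol in four cases of five, with +1.2 kcal/mol as its median; the step told here lies inside that range. An estimate for a further step of the class: its electronic barrier and 1.2 kcal/mol on top, give or take 1.1 kcal/mol; at least four counted steps in five bear that out. This step's own sum, 69.8 kcal/mol, misses the computed 69.7 kcal/mol by 0.1 kcal/mol: inside the margin.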